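Which groups sit on the reacting atoms? In `FC(F)[C:8]#[N+:6][S-:3]`, C8 carries a difluoromethyl group and is joined to N6, and S3 stands at the end of the chain with a formal negative charge beside the positive N6. In `CO[C:2]1=[CH:9]CCCC1=O`, the ring double bond joins C2 to C9. C2 bears a methoxy group and is bonded to the ketone carbon, and C9 bears one hydrogen. The change as drawn is `FC(F)[C:8]#[N+:6][S-:3].CO[C:2]1=[CH:9]CCCC1=O>>CO[C@@:2]12C(=O)CCC[C@@H:9]1[S:3][N:6]=[C:8]2C(F)F`.

As drawn, from left to right, this step is a 1,3-dipolar cycloaddition of a nitrile sulfide to an alkene.

What must change? C8-C2 forms and S3-C9 forms, while C2-C9 drops to a single bond and C8-N6 is drawn triple on the left and double on the right, so C2, C8, N6, S3 and C9 end up in one ring.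

What would one expect from the structures? The forecaster reasoned that a high-energy, weakly stabilised dipole should have a low intrinsic barrier. A new quaternary centre at C2, the twisting of the enone and the bending of the linear dipole should push that barrier above the one for a simple terminal alkene. The forecaster argued that the new sigma bonds would outweigh the pi bonds spent and that the unstable dipole would add to the gain. It expected the carbon-sulfur bond and the lost enone conjugation to trim that gain, and the step should still run downhill.

How high is the saddle point? What follows is electronic energy at ωB97M-V/def2-TZVP on geometries from B3LYP-D3(BJ)/def2-SVP in the gas phase wherever nothing else is named, with each barrier counted from the separated molecules. The calculation finds an 8.1 kcal/mol barrier in electronic energy above the separated molecules at ωB97M-V/def2-TZVP//B3LYP-D3(BJ)/def2-SVP in the gas phase. The blind forecast of 12.0 kcal/mol for the barrier in electronic energy above the separated molecules at ωB97M-V/def2-TZVP//B3LYP-D3(BJ)/def2-SVP in the gas phase lies 3.9 kcal/mol over the calculated value.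

From where is the climb counted? A second count gives a 17.0 kcal/mol barrier in electronic energy above the complex of the two partners at ωB97M-V/def2-TZVP//B3LYP-D3(BJ)/def2-SVP in the gas phase. Counted from the complex of the two partners the barrier in electronic energy at B3LYP-D3(BJ)/def2-SVP in the gas phase is 12.3 kcal/mol higher than counted from the separated molecules. Keep basis-set superposition in mind: with a double-zeta basis, partners that sit close use each other's basis functions, so the complex and the saddle point both come out a few kcal/mol too low relative to the separated molecules. The next question concerns the method, with the geometries left as they are.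

What does the method do to the number? With the saddle point and the minima on both sides kept as optimised at B3LYP-D3(BJ)/def2-SVP, the barrier in electronic energy above the separated molecules in the gas phase comes to 2.2 kcal/mol at B3LYP-D3(BJ)/def2-SVP, 2.1 kcal/mol at PBE0-D3(BJ)/def2-SVP, 5.7 kcal/mol at PBE0-D3(BJ)/def2-TZVP and 8.1 kcal/mol at ωB97M-V/def2-TZVP. Taken one change at a time, in electronic energy in the gas phase, the change from B3LYP-D3(BJ)/def2-SVP to PBE0-D3(BJ)/def2-SVP//B3LYP-D3(BJ)/def2-SVP moves the barrier, counted from the separated molecules, by 0.0 kcal/mol, which counts as about the same. In electronic energy in the gas phase, the change from B3LYP-D3(BJ)/def2-SVP to PBE0-D3(BJ)/def2-TZVP//B3LYP-D3(BJ)/def2-SVP raises the barrier, counted from the separated molecules, by 3.6 kcal/mol.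

Where does the step lead? The path ends with a reaction energy of -40.9 kcal/mol in electronic energy between the minima at the two ends of the path at ωB97M-V/def2-TZVP//B3LYP-D3(BJ)/def2-SVP in the gas phase. The calculation gives a reaction energy of -29.1 kcal/mol in electronic energy between the minima at the two ends of the path at B3LYP-D3(BJ)/def2-SVP in the gas phase. The two sides show a reaction energy of -49.9 kcal/mol in electronic energy between the separate, relaxed molecules of the two sides at ωB97M-V/def2-TZVP//B3LYP-D3(BJ)/def2-SVP in the gas phase. The blind forecast of -41.0 kcal/mol for the reaction energy in electronic energy between the separate, relaxed molecules of the two sides at ωB97M-V/def2-TZVP//B3LYP-D3(BJ)/def2-SVP in the gas phase lies 8.9 kcal/mol over the calculated value.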